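`CCC(=O)[C:9]1=[CH:8][CH2:3][N:7]=[N:6][C@@H:4]1C>>CCC(=O)/[C:9]([CH:8]=[CH2:3])=[CH:4]\C.[N:7]#[N:6]`

`CC(C)[C:9]1=[CH:8][CH2:3][N:7]=[N:6][C@@H:4]1C>>CC(C)/[C:9]([CH:8]=[CH2:3])=[CH:4]\C.[N:7]#[N:6]`

The pair shown is made of two reactions of a single class: from left to right as drawn, a retro-Diels-Alder loss of dinitrogen from a 3,6-dihydropyridazine to a diene each time.

One group separates the two structures: the propanoyl member carries a propanoyl group on C9, and the isopropyl member carries an isopropyl group on that same carbon. On the left-hand side of each reaction stands a single molecule built around a six-membered ring with two neighbouring nitrogens in it. In that ring, C9 is bonded to C8 and C4, C3 to C8 and N7, and N6 to N7 and C4. On the right-hand side stand two molecules, an open-chain diene and dinitrogen, and the ring is gone. Two bonds break: C3-N7 and C4-N6. N6 and N7 make up the dinitrogen, where N6-N7 rises to a triple bond. In the diene, C3-C8 rises to a double bond, C9-C4 rises to a double bond, and C8-C9 drops to a single bond. The changed group sits directly on one of the atoms whose bonds change: on the left-hand side C9 holds it beside the double bond to C8, on the right-hand side beside the double bond to C4. C9 is also next to C4, the carbon that loses N6, and two bonds away from C3, the carbon that loses N7.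

A reaction energy is, for both members, the difference between the separate, relaxed molecules of the two sides, left-hand side subtracted from right-hand side; the reaction energies compared are electronic ones, for the gas phase; reaction energies are ranked with their signs, the more negative being the lower, and not ranked at 1.0 kcal/mol or less apart; structures are not part of the comparison: reactants and products are those optimised at B3LYP-D3(BJ)/def2-SVP for both levels.

Taken at B3LYP-D3(BJ)/def2-SVP, the reaction energy is -25.8 kcal/mol in the propanoyl member's case and -28.1 kcal/mol in the isopropyl member's; the two differ by 2.3 kcal/mol, with the isopropyl member the lower.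

The propanoyl member has a reaction energy of -32.3 kcal/mol at ωB97M-V/def2-TZVP, the isopropyl member one of -32.2 kcal/mol: too close to call, the difference being 0.1 kcal/mol.

Run the isopropyl member's reaction forwards and the propanoyl member's backwards, on paper: the energy of that exchange is the isopropyl member's reaction energy less the propanoyl member's.

As the level changes, the propanoyl member's reaction energy shifts by -6.5 kcal/mol, the isopropyl member's by -4.1 kcal/mol: the difference goes from -2.3 kcal/mol to +0.1 kcal/mol, a change of 2.4 kcal/mol.

For 315 pairs from 253 reactions of the class, the median shift of a reaction energy is 4.5 kcal/mol in size, the median change of a difference 0.5 kcal/mol; eight in ten differences change by 1.2 kcal/mol or less; of 240 pairs with a lower member at B3LYP-D3(BJ)/def2-SVP, that member is still the lower at ωB97M-V/def2-TZVP in 201, the other one in none, and the call is too close in 39; that count includes this pair.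

Given a further pair from this class, the difference at B3LYP-D3(BJ)/def2-SVP is kept as the estimate at ωB97M-V/def2-TZVP, with 1.2 kcal/mol either way covering eight cases out of ten; in 201 of the 240 ranked pairs the lower member stays the same; single reaction energies are shifted at least twice as much, 4.5 kcal/mol against 0.5 kcal/mol in the median; the 1.2 kcal/mol reflects how the differences scatter, not how accurate either level is.

Carried over unchanged, this pair's difference would be off by 2.4 kcal/mol, outside the 1.2 kcal/mol allowed; the ranking that can be given at B3LYP-D3(BJ)/def2-SVP, with the isopropyl member lower, is too close to call at ωB97M-V/def2-TZVP.

How often such an estimate holds was counted on some computed cases of the class; for further cases it may hold less often.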